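Start with the ring of five atoms in which the bonds change, and read it off the reaction as drawn: `C/[N:5]=[N+:9](\C)[N-:8]c1ccc(F)cc1.[CH:2]#[CH:6]>>C[N:5]1[N:9](C)[N:8](c2ccc(F)cc2)[CH:6]=[CH:2]1`. The step drawn here, read from left to right, is a 1,3-dipolar cycloaddition of an azimine to an alkyne. What stands in that ring? Three nitrogens and two carbons, in the order N5, N9, N8, C6, C2. Go round it with me. N5 carries a methyl group and is doubly bonded to N9, which carries the second methyl group and a formal positive charge. N8 carries the formal negative charge and the fluorophenyl group. C2 and C6 are the two carbons of the alkyne, joined by a triple bond, and each keeps its hydrogen in the drawn product.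

What must change? Two bonds form, N5-C2 and N8-C6, and they close the ring. N9 stands in the middle of the nitrogen chain and takes no new bond. N5-N9 drops to a single bond. In the ring as drawn, C2 and C6 are joined by a double bond, and the two formal charges are gone.

Several questions are open for you now, and we take them in turn. Keep two terms in mind for the numbers. What follows is electronic energy at B3LYP-D3(BJ)/def2-SVP in the gas phase wherever nothing else is named, with each barrier counted from the complex of the two partners. Also, by bond order is meant the Wiberg bond order in the IAO basis, by charge the IAO charge.

Take the two forming bonds, N5-C2 and N8-C6: at 3% of the stretch of the path in which the bonds change the electronic energy at B3LYP-D3(BJ)/def2-SVP in the gas phase is 8.4 kcal/mol above the complex of the two partners, with N5-C2 at 2.48 Å (bond order 0.08), N8-C6 at 2.62 Å (0.06).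

Where does the transition state lie? The transition state lies at 40% of the stretch of the path in which the bonds change. Judged by how far the bond changes have come, the transition state is early.

How high is it? The climb comes out as a barrier of 17.9 kcal/mol in electronic energy above the complex of the two partners at B3LYP-D3(BJ)/def2-SVP in the gas phase. Beside it stands a barrier of 20.3 kcal/mol in electronic energy above the complex of the two partners at ωB97M-V/def2-TZVP//B3LYP-D3(BJ)/def2-SVP in the gas phase.

How many stages does the path have? The path has a single stage.

Do N5-C2 and N8-C6 change together or one after the other? N5-C2 reaches half of its change at 50% of the stretch of the path in which the bonds change, and N8-C6 reaches half of its change at 56% of that stretch.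

Now look at C2 and C6, the two carbons that take up the new bonds: at 51% of the stretch of the path in which the bonds change the electronic energy at B3LYP-D3(BJ)/def2-SVP in the gas phase is 15.1 kcal/mol above the complex of the two partners, with N5-C2 at 1.89 Å (bond order 0.59), N8-C6 at 2.12 Å (0.45). The point at 51% of that stretch is not the path's end: its energy stands 59.9 kcal/mol above the minimum at the product end of the path. The calculation gives a reaction energy in electronic energy between the minima at the two ends of the path at B3LYP-D3(BJ)/def2-SVP in the gas phase that comes to -44.8 kcal/mol.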